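Start with what the forecaster had on its desk: the structures, the bonds that change, the level and the medium. It had no number from the calculation. You see the same drawing: `[CH:1]#[N+:7][S-:9].CO/[CH:3]=[CH:6]/C=O>>CO[C@H:3]1[CH:1]=[N:7][S:9][C@@H:6]1C=O`

As drawn, from left to right, this step is a 1,3-dipolar cycloaddition of a nitrile sulfide to an alkene.

Partner A is `[CH:1]#[N+:7][S-:9]`, which bears C1, N7 and S9, and partner B is `CO/[CH:3]=[CH:6]/C=O`, which bears C3 and C6.

Read the drawing with me. In partner A, C1 carries a hydrogen and is triply bonded to N7, and N7 carries S9. In partner B, a methoxy group sits on C3 and an aldehyde group sits on C6, at the two ends of the double bond C3-C6. Two bonds form, C1-C3 and S9-C6, while C1-N7 drops to a double bond and C3-C6 drops to a single bond. The product holds a five-membered ring.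

So what would somebody with only this drawing say? The forecaster reasoned that the methoxy group would push electrons into the double bond and that the aldehyde would pull them out. It concluded that C3 should be the electrophilic alkene carbon and C6 the nucleophilic one. The forecaster judged that C1 would be the electrophilic end of the dipole and sulfur the nucleophilic end. That pairing would put like onto like, the less obvious polarity match. The forecaster argued that this should blunt the charge transfer and leave a balanced transition state in the middle of the path. It thought that a reactive dipole with small distortion costs and an aldehyde on the alkene would hold the barrier down. The forecaster reasoned that the lengths should follow from the atoms. With its larger radius and longer final bond, sulfur should stay further out in S9-C6 than carbon in C1-C3.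

Now to the calculation. What does the path look like? The path has a single stage, and the saddle point has a single imaginary frequency of 405i cm-1. Which bond carries that motion? Of the stretching of the two forming bonds in the imaginary mode, C1-C3 makes up 87%.

How high is the climb? Unless something else is named, an energy here is an electronic energy at M06-2X/def2-TZVP on geometries from B3LYP-D3(BJ)/def2-SVP in the gas phase, and a barrier is counted from the complex of the two partners. The calculation arrives at a barrier of 18.6 kcal/mol in electronic energy above the complex of the two partners at M06-2X/def2-TZVP//B3LYP-D3(BJ)/def2-SVP in the gas phase. The blind forecast of 13.0 kcal/mol for the barrier in electronic energy above the complex of the two partners at M06-2X/def2-TZVP//B3LYP-D3(BJ)/def2-SVP in the gas phase was 5.6 kcal/mol too low. And the step as a whole? It comes out with a -30.6 kcal/mol reaction energy in electronic energy between the minima at the two ends of the path at M06-2X/def2-TZVP//B3LYP-D3(BJ)/def2-SVP in the gas phase.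

Turn to the frontier orbitals of the two partners: the gap from the HOMO of partner B to the LUMO of partner A at B3LYP-D3(BJ)/def2-SVP, 6.1 eV, is larger than the gap from the HOMO of partner A to the LUMO of partner B at B3LYP-D3(BJ)/def2-SVP, 4.9 eV.

What about the distances you would measure on the saddle point? At the carbon end, the optimised structure has C1-C3 measuring 2.07 Å at the transition state. The forecast of 2.25 Å for C1-C3 was 0.18 Å too long. The sulfur end comes next, with S9-C6 measuring 2.80 Å. The forecast of 2.55 Å for S9-C6 was 0.25 Å too short. The path ends with C1-C3 measuring 1.52 Å at the product end of the path and S9-C6 measuring 1.87 Å.

Now the electrons. Bond orders are Wiberg bond orders in the IAO basis and charges are IAO charges, at B3LYP-D3(BJ)/def2-SVP. Take the sulfur atom: you start with S9 with a charge of -0.12 e at the reactant end of the path and arrive at S9 with a charge of 0.07 e at the transition state. Between the partners, partner A has given up 0.04 e of charge at the transition state, and partner B has taken up 0.04 e of charge at the transition state.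

How far have the new bonds come? The computed saddle point has C1-C3 with a bond order of 0.37 at the transition state and S9-C6 with a bond order of 0.21. The bonds of the two partners appear there too, with C1-N7 with a bond order of 2.17 and C3-C6 with a bond order of 1.42. As progress, C1-C3 stands at 38% of its change in bond order, and S9-C6 stands at 23% of its change in bond order. The two forming bonds have made 30% of their change in bond order on average. The blind forecast that the transition state would be central does not hold: the saddle point is early.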